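In `Fc1c(F)c(F)c(-c2ccc[c:5]([N+:1]#[C-:9])c2)c(F)c1F>>Fc1c(F)c(F)c(-c2ccc[c:5]([C:9]#[N:1])c2)c(F)c1F`, the bond to be made is C5-C9 and the bond to be broken is C5-N1.

As drawn, from left to right, this step is a rearrangement of an isocyanide to a nitrile.

What is the molecule on the left? It is built from two six-membered carbon rings of the benzene type, joined by one carbon-carbon single bond. One ring carries a fluorine on each of its five remaining carbons. The other ring carries hydrogens on four carbons and an isocyano group on the fifth.

Where on that second ring is the reacting carbon? C5 is a ring carbon, and one ring carbon bearing hydrogen lies between it and the carbon that holds the fluorinated ring. The two substituents stand meta to each other.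

What surrounds the reacting atoms on the left? C5 has two ring neighbours and N1. N1 bears a formal positive charge, with a single bond to C5 and a triple bond to C9. C9 is the terminal atom, bears a formal negative charge and has N1 as its one partner.

What is the molecule on the right? It is the nitrile of the same two-ring frame, with a cyano group on C5. C9 stands between C5 and N1, with a single bond to C5 and a triple bond to N1. N1 is the terminal atom, and neither atom bears a formal charge.

Do the two sides differ in composition? Each has the same atoms in the same number, so the two molecules are isomers.

Electronic energies in the gas phase are used throughout; by reaction energy is meant the difference between the reactant and the product, each at its lowest located minimum; both levels are run on one set of geometries, from B3LYP-D3(BJ)/def2-SVP.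

At B3LYP-D3(BJ)/def2-SVP this step's reaction energy is -19.2 kcal/mol; at ωB97M-V/def2-TZVP it is -19.6 kcal/mol, a shift of -0.4 kcal/mol.

Within the class, over 192 counted steps, shifts run from -0.6 kcal/mol to -0.3 kcal/mol in eight cases of ten, with a median of -0.5 kcal/mol; this step is among those counted and lies inside that span.

For a further step of this class, take 0.5 kcal/mol off the value at B3LYP-D3(BJ)/def2-SVP, and the result estimates its reaction energy at ωB97M-V/def2-TZVP, allowing 0.2 kcal/mol, that span's farthest reach from its median; such a margin covers the move from one level to the other and says nothing of the error left at the second.

Worked on this step, -19.2 kcal/mol less 0.5 kcal/mol makes -19.7 kcal/mol, where ωB97M-V/def2-TZVP gives -19.6 kcal/mol, a gap of 0.1 kcal/mol, inside the margin.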